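`c1ccc(O[C:8]([CH:9]=[C:4]=[O:7])=[O:6])cc1.C[C:5](CF)=[O:10]`

One molecule carries a phenoxy group on C8, and C8 also holds O6 as a carbonyl oxygen, which makes C8 the carbon of a phenyl ester. Next to C8 sits C9, with a single hydrogen. C9 is bonded to C4, the ketene carbon, which has double bonds to both C9 and O7. The other molecule is a ketone: C5 holds O10, a methyl group and a fluoromethyl group. The fluorine stands on the methylene carbon next to C5. Both molecules are neutral, and so is the product. The change as drawn is `c1ccc(O[C:8]([CH:9]=[C:4]=[O:7])=[O:6])cc1.C[C:5](CF)=[O:10]>>C[C@@:5]1(CF)[O:6][C:8](Oc2ccccc2)=[CH:9][C:4](=[O:7])[O:10]1`.

As drawn, from left to right, this step is a [4+2] cycloaddition of an alpha-oxoketene with a carbonyl compound to a 1,3-dioxin-4-one.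

The product holds a six-membered ring. Two bonds form, O6-C5 and C4-O10, and the ring runs C5, O6, C8, C9, C4, O10 and back to C5. In the product C5 holds four different groups: O6, O10, the methyl group and the fluoromethyl group. The phenoxy group stays on C8, the hydrogen stays on C9, and O7 stays on C4 as a carbonyl oxygen. In the drawing, C8-C9 rises to a double bond, while O6-C8, C9-C4 and C5-O10 each drop to a single bond.

Throughout, energies are given in electronic energy at B3LYP-D3(BJ)/def2-SVP in the gas phase, unless something else is named, and a barrier is counted from the complex of the two partners. Likewise, charges are IAO charges and bond orders are Wiberg bond orders in the IAO basis.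

How far apart are O6 and C5, and C4 and O10, where the stretch opens? In the calculation, at 1% of the stretch of the path in which the bonds change the electronic energy at B3LYP-D3(BJ)/def2-SVP in the gas phase is 6.4 kcal/mol above the complex of the two partners, with O6-C5 at 2.50 Å (bond order 0.03), C4-O10 at 2.43 Å (0.07).

Where does the transition state lie on that stretch? The transition state lies at 55% of the stretch of the path in which the bonds change. Judged by how far the bond changes have come, the transition state is early. The path has a single stage.

How high does the transition state stand? The calculation gives a barrier in electronic energy above the complex of the two partners at B3LYP-D3(BJ)/def2-SVP in the gas phase that comes to 9.7 kcal/mol. Right beside it stands a barrier in electronic energy above the complex of the two partners at ωB97M-V/def2-TZVP//B3LYP-D3(BJ)/def2-SVP in the gas phase that comes to 13.4 kcal/mol.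

How do O6-C5 and C4-O10 look further along the path? On the computed path, at 74% of the stretch of the path in which the bonds change the electronic energy at B3LYP-D3(BJ)/def2-SVP in the gas phase is 6.8 kcal/mol above the complex of the two partners, with O6-C5 at 1.90 Å (bond order 0.43), C4-O10 at 1.60 Å (0.65).

At 74% of that stretch the path is not yet at its end: the energy there lies 15.6 kcal/mol above the minimum at the product end of the path. The calculation finds a reaction energy of -8.8 kcal/mol in electronic energy between the minima at the two ends of the path at B3LYP-D3(BJ)/def2-SVP in the gas phase.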